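Which bonds have to be made and which broken, label by label, in `COC(=O)[c:7]1[n:11][cH:3][cH:1][n:8][n:6]1.CC[C:5](C)=[CH2:9]>>CC[C@:5]1(C)[C@H:1]2[CH:3]=[N:11][C@:7](C(=O)OC)([N:6]=[N:8]2)[CH2:9]1`?

As drawn, from left to right, this step is a Diels-Alder reaction of an azine with an alkene.

Two bonds form, C7-C9 and C1-C5, and no bond between two atoms is lost outright. Each new bond joins a ring carbon of the azine to a carbon of the alkene. All the other changes are changes of bond order.

What are the two molecules? The azine `COC(=O)[c:7]1[n:11][cH:3][cH:1][n:8][n:6]1` is a six-membered ring of three nitrogen atoms and three carbon atoms, running C7, N11, C3, C1, N8, N6 and back to C7. C7 stands between N6 and N11 and bears the methyl ester group. C3 and C1 bear one hydrogen each. The alkene `CC[C:5](C)=[CH2:9]` has a methylene end, C9, and its other end, C5, bears a methyl group and an ethyl group.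

Which ring atoms take up the alkene? C7 and C1 lie three bonds apart on either path round the ring. C9 joins C7, and C5 joins C1.

What becomes of the remaining bonds? C9-C5 drops to a single bond. N6-N8 rises to a double bond. N11-C3 rises to a double bond. C7-N6, C7-N11, N8-C1 and C3-C1 each drop to a single bond.

What is new in the product? In `CC[C@@:5]1(C)[CH2:9][C@:7]2(C(=O)OC)[N:11]=[CH:3][C@H:1]1[N:8]=[N:6]2`, the bridgeheads C7 and C1 are joined by three bridges of two atoms each: N6 and N8, N11 and C3, C9 and C5. C7 now bears the ester group, N6, N11 and C9. C1 bears one hydrogen, N8, C3 and C5. C5 bears its methyl and ethyl groups, C1 and C9, and C9 bears two hydrogens, C5 and C7.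

Both barriers are electronic energies in the gas phase, counted from the separated molecules, on geometries from B3LYP-D3(BJ)/def2-SVP. +4.4 kcal/mol: by so much this step's barrier moves from B3LYP-D3(BJ)/def2-SVP, 13.9 kcal/mol, to B3LYP-D3(BJ)/def2-TZVP, 18.3 kcal/mol. Among the 221 steps of its class computed alike the median move is +4.3 kcal/mol; between +3.6 kcal/mol and +5.5 kcal/mol lie eight of ten: this step lies inside that span. For a next step of this class computed alike: add the class's median to the barrier at B3LYP-D3(BJ)/def2-SVP and allow for 1.2 kcal/mol: so near the sum came to the barrier at B3LYP-D3(BJ)/def2-TZVP in eight of ten or more of these steps. Held against this step: the sum, 18.2 kcal/mol, lies 0.1 kcal/mol from the barrier at B3LYP-D3(BJ)/def2-TZVP, 18.3 kcal/mol: inside the allowance.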